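A: In `N(/[H])=C(/N)Nc1c(OCc2cc(ccc2C)C)[c:3]c(N(C(=O)c2cc(C(F)(F)F)cc(C(F)(F)F)c2)C[CH:5]=[CH2:9])cc1>>c1c(C)ccc(C)c1COc1[c:3]2[CH2:9][CH:5]CN(c2ccc1N/C(=N/[H])N)C(=O)c1cc(cc(C(F)(F)F)c1)C(F)(F)F`, one bond has to form, C9-C3, and none breaks as drawn. C9-C5 drops to a single bond.

B: What kind of step is that?

A: In kind, the step is a closure of a six-membered ring by an aryl radical at an allyl group.

B: What sits on the reacting atoms?

A: C3 carries no hydrogen and lies in the aromatic ring between the carbon bearing the amide nitrogen and the carbon bearing the ether oxygen. C9 is the methylene end of the allyl group, C5 its inner carbon, and the allyl group hangs on that same amide nitrogen.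

B: Where is the radical centre in the product?

A: On C5, which bears one hydrogen and two carbons as drawn.

B: How far apart are C3 and C9 in the transition structure, and has C9-C5 stretched?

A: The computed structure shows a C9-C3 distance of 2.36 Å in the transition structure and a C9-C5 distance of 1.34 Å at the saddle. For comparison, the drawn double bond has C9-C5 measuring 1.32 Å at the reactant end.

B: And in the closed ring?

A: There the calculation returns a C9-C3 separation of 1.51 Å at the path's product end and a C9-C5 distance of 1.49 Å at the path's end.

B: What is the barrier?

A: For the energies, numbers mean gas-phase electronic energy, measured from the path's first minimum. A neural network potential named OrbMol v2 supplied the structures and energies. The computation gives a 4.3 kcal/mol barrier. The path started from one initial conformer.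

B: And where does the step come out?

A: This closure carries a -39.2 kcal/mol reaction energy between the two end minima. The potential aims to copy ωB97M-V/def2-TZVPD.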